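For the step `c1coc([C:6]([O:8][CH2:4][CH:1]=[CH2:2])=[S:7])c1>>c1coc([C:6](=[O:8])[S:7][CH2:2][CH:1]=[CH2:4])c1`, how far along its path does the saddle point lie, and does this step go with the others of its class?

At the reactant end of the path, before any bond has started to change, the molecule is `C=CCOC(=S)c1ccco1`, with its reacting atoms labelled `c1coc([C:6]([O:8][CH2:4][CH:1]=[CH2:2])=[S:7])c1`. C6 carries three partners: a double bond to S7, a single bond to O8, and a furan ring. S7 is bound to C6 alone. O8 is bound to C6 and to C4, and through C4 it holds the allyl chain: C4 is a methylene carbon, C1 is the carbon in the middle of the chain, and C2 is the methylene carbon at the free end, joined to C1 by the double bond of the chain.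

The other end of the path is `C=CCSC(=O)c1ccco1`, labelled `c1coc([C:6](=[O:8])[S:7][CH2:2][CH:1]=[CH2:4])c1`. Here C6 has its double bond to O8 and its single bond to S7, and O8 is bound to C6 alone. S7 is bound to C6 and to C2, so the allyl chain hangs on sulfur through the carbon that was its free end in the reactant. C4 has become the free methylene end, joined to C1 by the double bond of the chain.

As drawn, from left to right, this step is a concerted [3,3] rearrangement of an O-allylic thiono compound to the S-allylic thiolo compound.

The account of the step runs through six atoms. O8, C6 and S7 make one arm, and C4, C1 and C2 make the other. O8-C4 joins the two arms at one end in the reactant, and S7-C2 joins them at the other end in the product. As drawn, S7-C2 forms and O8-C4 breaks. C6-O8 rises to a double bond, and S7-C6 drops to a single bond. C4-C1 rises to a double bond, and C1-C2 drops to a single bond. At the saddle point the calculation has these six reacting atoms in a ring, in the boat form.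

Of the reacting atoms, C6 alone bears a group beyond its reacting partners: the furan ring, attached through the ring carbon next to the ring oxygen. C4, C1 and C2 carry hydrogens alone: two on C4, one on C1, two on C2.

Energies are electronic, at B3LYP-D3(BJ)/def2-SVP in the gas phase, counted from the minimum at the reactant end of the path; how far a bond has come means the share made of its change in Wiberg bond order between the path's two ends. This step's barrier is 27.8 kcal/mol and its reaction energy -9.8 kcal/mol. The saddle point has S7-C2 at 2.55 Å (bond order 0.33) and O8-C4 at 1.90 Å (bond order 0.43). There the two forming and breaking bonds have come 43% of their way on the mean; in its class, 205 steps computed alike, the median is 42% and eight of ten lie between 40% and 44%: this step lies at the upper edge of that span, within a point of its end. Up to a reaction energy of -11.7 kcal/mol, their median, these steps make up the more downhill half, with saddle points at a median of 41%; the other half at 43%: 2 points apart, the more downhill half the less far along, but step by step the tie is weak (a correlation of +0.47 between reaction energy and progress; under +0.50): in this class the two halves do not part clearly; this step is of the less downhill half. Beside two other classes computed alike, from the most downhill on, each with its median reaction energy and the median of how far the bonds have come at its saddle points: 42 steps of the kind a 1,3-dipolar cycloaddition of a nitrile imine to an imine: -52.4 kcal/mol, 21%; this step's own class, 205 steps: -11.7 kcal/mol, 42%; 36 steps of the kind a [2+2] cycloreversion of a beta-lactam to an alkene and an isocyanate: +13.8 kcal/mol, 66%. In 0 of every 100 steps of this step's class the bond that stands in S7-C2's place is further along at the saddle point than the one in O8-C4's, in 77 the other way round; in 23 the two are level or no call can be made; in this step O8-C4 is the further along. Within 2 points of the median of this step's class: there lie eight of ten or more of its steps, and so much a next step of the class has to allow for.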